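The forecaster thought at once of a thermal ring closure of a four-atom conjugated chain. In `C[C:6](C)=[CH:4]/[C:9](N)=[N:5]\O` the chain runs from C6 through C4 and C9 to N5. C6 carries two methyl groups, C9 an amino group and N5 a hydroxyl group. In the product `C[C:6]1(C)[N:5](O)[C:9](N)=[CH:4]1` the two chain ends are joined. The bond C6-N5 forms, C6-C4 drops to a single bond, C9-C4 rises to a double bond, and C9-N5 drops to a single bond. The drawn product holds a four-membered ring with one double bond inside it.

The forecaster reasoned that so small a ring with an inner double bond would lie well above the open chain in energy. From this it inferred that the transition state should be late. For the barrier, the forecaster argued that the two methyl groups on C6 would press against the hydroxyl group on N5 as the ends turn toward each other. It reasoned further that the amino group on C9 would stabilise the open chain through conjugation, and that this stabilisation would be partly given up on closure. The lone pairs of the hydroxyl oxygen were expected to repel the incoming carbon. The forecaster concluded that the barrier should stand above what an easy pericyclic step asks. For the new bond, the forecaster pictured a separation that would already be much closer than a nonbonded contact, yet should still exceed the final single bond.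

In the optimised saddle point the reacting atoms form a ring of four atoms, and the structure carries a single imaginary frequency of 495i cm-1. As to the course of the closure, the path has a single stage. The geometry of the new bond comes next: the saddle point shows C6-N5 measuring 2.23 Å at the transition state, against C6-N5 measuring 1.54 Å at the product end of the path. The blind forecast of 1.95 Å for C6-N5 at the transition state is 0.28 Å shorter than the calculated value.

How far the electrons have moved is read from bond orders and charges; the bond orders are of Wiberg's kind, in the IAO basis and the charges are IAO charges, at B3LYP-D3(BJ)/def2-SVP. The closing contact has a bond order of 0.46 for C6-N5 at the transition state, and C6-N5 stands at 49% of its change in bond order. Along the chain the calculation finds a bond order of 1.25 for C6-C4, a bond order of 1.51 for C9-C4 and a bond order of 1.19 for C9-N5. The carbon terminus goes from a charge of 0.07 e on C6 at the reactant end of the path to a charge of 0.15 e on C6 at the transition state. The nitrogen terminus goes from a charge of -0.21 e on N5 at the reactant end of the path to a charge of -0.26 e on N5 at the transition state. On the position of the saddle point along the path, the blind forecast that the transition state would be late does not hold: the saddle point is central.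

The energies remain. For these, the level is ωB97M-V/def2-TZVP//B3LYP-D3(BJ)/def2-SVP in the gas phase and the energies are given in electronic energy, unless something else is named; a barrier is counted from the minimum at the reactant end of the path. The closure has a reaction energy in electronic energy between the minima at the two ends of the path at ωB97M-V/def2-TZVP//B3LYP-D3(BJ)/def2-SVP in the gas phase that comes to 20.9 kcal/mol. Two other functionals on the same geometries provide a check on the climb: one yields a barrier of 60.1 kcal/mol in electronic energy above the minimum at the reactant end of the path at B3LYP-D3(BJ)/def2-SVP in the gas phase. The other yields a barrier of 65.6 kcal/mol in electronic energy above the minimum at the reactant end of the path at M06-2X/def2-TZVP//B3LYP-D3(BJ)/def2-SVP in the gas phase. The reference treatment assigns the step a barrier of 63.2 kcal/mol in electronic energy above the minimum at the reactant end of the path at ωB97M-V/def2-TZVP//B3LYP-D3(BJ)/def2-SVP in the gas phase. The blind forecast of 40.0 kcal/mol for the barrier in electronic energy above the minimum at the reactant end of the path at ωB97M-V/def2-TZVP//B3LYP-D3(BJ)/def2-SVP in the gas phase lies 23.2 kcal/mol under the calculated value.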